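`CC(C)(c1ccc(Br)cc1)[S@H+:1][SiH2-:2]>>CC(C)(c1ccc(Br)cc1)[S:1][SiH3:2]`

`CC(C)(C1CCCC1)[S@@H+:1][SiH2-:2]>>CC(C)(C1CCCC1)[S:1][SiH3:2]`

The two reactions shown share their class: either one, taken from left to right as drawn, is a shift of a hydrogen from sulfur to silicon in the Lewis adduct of a silylene with a single thiol molecule, the second half of the insertion into the S-H bond, computed in the gas phase.

One group separates the two structures: the 4-bromophenyl member carries a 4-bromophenyl group where the cyclopentyl member carries a cyclopentyl group. The 4-bromophenyl group is a six-membered benzene ring with bromine on the ring carbon opposite the point of attachment; the cyclopentyl group is a saturated ring of five carbons. The left-hand side of each reaction is a single molecule, the adduct, in which S1 bears a formal positive charge and three bonds: to H1, to Si2, and to a carbon that also holds two methyl groups and the varied group. Si2 bears a formal negative charge and two hydrogens. The right-hand side is also a single molecule, now with no formal charges: S1 has two bonds, to that carbon and to Si2, and Si2 has three hydrogens, the former H1 among them. In both reactions the Si2-H1 bond is new on the right-hand side, and the S1-H1 bond is gone. On each side the varied group is bonded to the carbon that bears S1, separated from S1 by that one carbon atom.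

Lower means more negative or less positive, and a lower member is named only where the two differ by more than 1.0 kcal/mol; for both members the reaction energy is taken between the reactant and the product, each at its lowest located minimum, right-hand side less left-hand side; neither kind of energy has structures of its own: structures and harmonic frequencies are those of B3LYP-D3(BJ)/def2-SVP; the reaction energies compared come from the single level B3LYP-D3(BJ)/def2-SVP, for the gas phase; each free energy is that of ideal gases at 1 atm and 298.15 K. In electronic energy, -42.7 kcal/mol is computed as the reaction energy of the 4-bromophenyl member, -41.3 kcal/mol as that of the cyclopentyl member: the 4-bromophenyl member is lower in reaction energy by 1.4 kcal/mol. The 4-bromophenyl member's reaction energy in free energy amounts to -41.2 kcal/mol, the cyclopentyl member's to -39.9 kcal/mol, so that the 4-bromophenyl member lies 1.3 kcal/mol lower. Run the cyclopentyl member's reaction forwards and the 4-bromophenyl member's backwards, on paper: the energy of that exchange is the cyclopentyl member's reaction energy less the 4-bromophenyl member's. The 4-bromophenyl member's reaction energy shifts by +1.5 kcal/mol between electronic energy and free energy; the cyclopentyl member's shifts by +1.4 kcal/mol; with its sign, the difference is +1.4 kcal/mol before and +1.3 kcal/mol after the change, 0.1 kcal/mol apart. The count for this class covers 123 pairs built from 117 reactions: the median sizes are 1.2 kcal/mol for the shift of a reaction energy and 0.6 kcal/mol for the change of a difference; in eight pairs out of ten the change stays at 1.3 kcal/mol or less; 60 pairs can be ranked in electronic energy, and in free energy the ranking is unchanged in 30, reversed in none and lost, as too close, in 30; the pairs counted for the class include this pair. Given a further pair from this class, the difference in electronic energy serves as the estimate in free energy, to within 1.3 kcal/mol eight times out of ten; the ranking is kept in 30 of 60 ranked pairs; one reaction energy alone shifts by 1.2 kcal/mol in the median, at least double the 0.6 kcal/mol of a difference; whether the harmonic treatment is right in itself, these counts do not say. In this pair the difference changes by 0.1 kcal/mol, within the rule's 1.3 kcal/mol; in electronic energy as in free energy, the lower reaction energy belongs to the 4-bromophenyl member.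

How often such an estimate holds was counted on some computed cases of the class; for further cases it may hold less often.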